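Notes to self on a one-group swap. Both reactions use `[O-:3][N+:1]#[C:4]c1ccc(F)cc1`: C4 carries the fluorophenyl ring, N1 sits in the middle of the chain and O3 at its end, with a formal plus on N1 and a formal minus on O3. The other molecule is an alkyne with one terminal hydrogen, `[CH:2]#[C:6]CO` in the hydroxymethyl member and `[CH:2]#[C:6]C(F)(F)F` in the trifluoromethyl member. In both, C2 bears that hydrogen and C6 bears the group that varies. Nothing else differs.

Written out with labels, the hydroxymethyl member is `Fc1ccc([C:4]#[N+:1][O-:3])cc1.OC[C:6]#[CH:2]>>OC[c:6]1[c:4](-c2ccc(F)cc2)[n:1][o:3][cH:2]1` and the trifluoromethyl member is `Fc1ccc([C:4]#[N+:1][O-:3])cc1.FC(F)(F)[C:6]#[CH:2]>>Fc1ccc(-[c:4]2[n:1][o:3][cH:2][c:6]2C(F)(F)F)cc1`. C4-C6 and O3-C2 are the two new bonds, and a five-membered ring closes on C6, C4, N1, O3 and C2. So the varied group sits directly on C6, an atom that gains a bond, and right next to C2, the atom that gains the other one.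

Open questions. What does the swap do to the barrier? At the transition state, how far has each new bond come in each member? What charge sits on the reacting carbons? Does any of that go with the barrier?

Unless something else is named, barriers are counted from the separated molecules and given in electronic energy, in the gas phase, at ωB97M-V/def2-TZVP//B3LYP-D3(BJ)/def2-SVP. In the calculation, going from the trifluoromethyl member to the hydroxymethyl member raises the barrier in electronic energy above the separated molecules at ωB97M-V/def2-TZVP//B3LYP-D3(BJ)/def2-SVP in the gas phase by 3.8 kcal/mol, from 10.5 kcal/mol to 14.3 kcal/mol.

Now the transition states, one member beside the other. Charges are IAO charges and bond orders are Wiberg bond orders in the IAO basis, at B3LYP-D3(BJ)/def2-SVP. In each member the reacting atoms form a ring of five atoms. The bond to ask about here is C4-C6, the one that reaches the carbon bearing the group, and then O3-C2. How do these two compare inside each member? At the transition state of the trifluoromethyl member, O3-C2 and C4-C6 are about equally far along, and C4-C6 and O3-C2 are about equally far along at the transition state of the hydroxymethyl member. As for the position on the path, the transition state is early in both members. Setting the members side by side, the two members are about the same in the share of its change in bond order that C4-C6 has made, the share of its change in bond order that O3-C2 has made and the charge on O3, all at the transition state.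

What about the charge on C6, the atom that bears the group? The charge on C6 at the transition state of the trifluoromethyl member, -0.15 e, is more negative than that at the transition state of the hydroxymethyl member, -0.09 e. And on C2, the terminal carbon? The charge on C2 at the transition state of the trifluoromethyl member, -0.11 e, is more positive than that at the transition state of the hydroxymethyl member, -0.18 e. C4, on the other molecule, shows a charge of 0.04 e on C4 at the transition state of the trifluoromethyl member beside a charge of 0.02 e on C4 at the transition state of the hydroxymethyl member.

And where does the step end? The reaction energy in electronic energy between the separate, relaxed molecules of the two sides at ωB97M-V/def2-TZVP//B3LYP-D3(BJ)/def2-SVP in the gas phase for the hydroxymethyl member, -85.3 kcal/mol, is higher than that for the trifluoromethyl member, -88.9 kcal/mol.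

A second level for the same pair: the barrier in electronic energy above the separated molecules at B3LYP-D3(BJ)/def2-SVP in the gas phase for the trifluoromethyl member, 6.7 kcal/mol, is lower than that for the hydroxymethyl member, 10.5 kcal/mol.

Does the charge on C2 go along with the barrier in this pair?

In this pair the lower barrier in electronic energy above the separated molecules at ωB97M-V/def2-TZVP//B3LYP-D3(BJ)/def2-SVP in the gas phase goes with the less negative charge on C2 at the transition state.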